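The two reactions as drawn are `C[C:10](=[O:7])[C:8](c1cccnc1)=[C:6]=[O:3].CO[C:5]#[CH:9]>>CO[c:5]1[c:6](=[O:3])[c:8](-c2cccnc2)[c:10](C)[o:7][cH:9]1` for the 3-pyridyl member and `CC[C:8](=[C:6]=[O:3])[C:10](C)=[O:7].CO[C:5]#[CH:9]>>CC[c:8]1[c:6](=[O:3])[c:5](OC)[cH:9][o:7][c:10]1C` for the ethyl member. Read from left to right, both reactions drawn here are of one class: each is a [4+2] cycloaddition of an alpha-oxoketene with an alkyne to a 4H-pyran-4-one.

The single change between the two structures is the group on C8. The 3-pyridyl member carries there a pyridine ring, bonded through the ring carbon meta to its nitrogen, and the ethyl member carries a two-carbon chain. The rest of the two ketene partners is identical. C8, C6 and O3 make up the ketene unit, and C8 also bears an acetyl group, in which C10 carries a methyl group and a double bond to O7. The alkyne partner is also the same in both reactions, with a methoxy group on C5 and a hydrogen on C9.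

Two bonds form, O7-C9 and C6-C5. No connection between atoms breaks. As drawn, C8-C6 drops to a single bond, O7-C10 drops to a single bond, C9-C5 drops to a double bond, and C10-C8 rises to a double bond. The varied group stands on C8, which is an end of neither new bond. C8 is directly bonded to C6, an end of C6-C5.

Each product holds a six-membered ring with one oxygen atom. Around that ring run O7, C9, C5, C6, C8 and C10. O3 stands on C6 as the ring's carbonyl oxygen, and the 3-pyridyl or ethyl group remains on C8, between C6 and the methyl-bearing C10.

The level and the medium stay the same throughout: B3LYP-D3(BJ)/def2-SVP, in the gas phase; two barriers that lie 1.0 kcal/mol or less apart count as too close to call; either member's barrier starts from the separated molecules; no structure is optimised anew for the other kind of energy: geometries and harmonic frequencies are those of B3LYP-D3(BJ)/def2-SVP; for the free energies every molecule counts as an ideal gas at 1 atm and 298.15 K; at the saddle point the two molecules move as one: of two molecules' translation and rotation only one molecule's is left, and the free energy counts that loss where the electronic energy does not. In electronic energy the barrier is 19.1 kcal/mol for the 3-pyridyl member and 20.6 kcal/mol for the ethyl member: the 3-pyridyl member has the lower barrier, by 1.5 kcal/mol. The 3-pyridyl member comes to a barrier of 32.4 kcal/mol in free energy, the ethyl member to one of 34.1 kcal/mol; between the two lies a gap of 1.7 kcal/mol, the 3-pyridyl member being the lower. The change from electronic energy to free energy moves the 3-pyridyl member's barrier by +13.3 kcal/mol and the ethyl member's by +13.5 kcal/mol: the gap (the ethyl member's barrier less the 3-pyridyl member's) goes from +1.5 kcal/mol to +1.7 kcal/mol and so moves by 0.2 kcal/mol. Across 299 counted pairs of 216 reactions in this class, by size, the median move is 12.7 kcal/mol for a barrier and 0.5 kcal/mol for a gap, and eight gaps of ten move by 0.8 kcal/mol or less; the order that is called in electronic energy, in 196 pairs, stands in free energy in 170, is turned round in none and is too close to call in 26; this pair is one of those counted. Turning to a further pair of the class, the gap in free energy is estimated as the gap in electronic energy, plus or minus 0.8 kcal/mol in eight cases of ten; a single barrier is another matter: its median move, 12.7 kcal/mol, is at least twice the gap's, 0.5 kcal/mol; these numbers leave aside how near the harmonic treatment comes to the truth. Here the gap moves by 0.2 kcal/mol, which is within the allowance of 0.8 kcal/mol; the pair's order holds: the 3-pyridyl member has the lower barrier in electronic energy and in free energy.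

How often such an estimate holds was counted on some computed cases of the class; for further cases it may hold less often.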